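The question is how high the barrier of the step `N#C[C@:4]12[CH:2]=[CH:1][C@H:5]([CH2:6][CH2:7]1)[C:11](C#N)=[CH:9]2>>N#C[c:4]1[cH:2][cH:1][cH:5][c:11](C#N)[cH:9]1.[CH2:6]=[CH2:7]` is, and how far that number differs from one level of theory to the next. In `N#C[C@:4]12[CH:2]=[CH:1][C@H:5]([CH2:6][CH2:7]1)[C:11](C#N)=[CH:9]2`, C4 carries a cyano group and is joined to C2, C9 and C7. C5 carries a hydrogen and is joined to C1, C11 and C6. The other cyano group stands on C11, the neighbour of C5. C6 and C7 are the two methylene carbons of the bridge between C4 and C5. Two bonds break, C4-C7 and C5-C6. C6-C7 rises to a double bond, which gives `C=C`, and the six-membered ring of C4, C2, C1, C5, C11 and C9 becomes the ring of `N#Cc1cccc(C#N)c1`.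

As drawn, from left to right, this step is a retro-Diels-Alder loss of an alkene from a bicyclooctadiene to an arene.

The saddle point and the minima on both sides were optimised at B3LYP-D3(BJ)/def2-SVP, and every other level here is a single point on those geometries. How high is the barrier at the level of the geometries, what reaction energy belongs to it, and what do the other levels give for each? Energies are given in electronic energy at B3LYP-D3(BJ)/def2-SVP in the gas phase and a barrier is counted from the reactant at its lowest located minimum, unless something else is named. For this step the calculation gives a barrier of 26.7 kcal/mol in electronic energy above the reactant at its lowest located minimum at B3LYP-D3(BJ)/def2-SVP in the gas phase. Beside it stands a reaction energy of -2.7 kcal/mol in electronic energy between the separate, relaxed molecules of the two sides at B3LYP-D3(BJ)/def2-SVP in the gas phase.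

Now only the basis set is exchanged. The single points yield a barrier of 26.5 kcal/mol in electronic energy above the reactant at its lowest located minimum at B3LYP-D3(BJ)/6-31G(d)//B3LYP-D3(BJ)/def2-SVP in the gas phase. With it comes a reaction energy of -2.7 kcal/mol in electronic energy between the separate, relaxed molecules of the two sides at B3LYP-D3(BJ)/6-31G(d)//B3LYP-D3(BJ)/def2-SVP in the gas phase. From B3LYP-D3(BJ)/def2-SVP to B3LYP-D3(BJ)/6-31G(d)//B3LYP-D3(BJ)/def2-SVP the barrier, counted from the reactant at its lowest located minimum, moves by 0.2 kcal/mol: the two values count as about the same; both barriers are in electronic energy in the gas phase.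

Two further levels remain, each with another functional and another basis set. The first of them provides a barrier of 31.6 kcal/mol in electronic energy above the reactant at its lowest located minimum at M06-2X/6-311+G(d,p)//B3LYP-D3(BJ)/def2-SVP in the gas phase. Beside it stands a reaction energy of 1.8 kcal/mol in electronic energy between the separate, relaxed molecules of the two sides at M06-2X/6-311+G(d,p)//B3LYP-D3(BJ)/def2-SVP in the gas phase. From B3LYP-D3(BJ)/def2-SVP to M06-2X/6-311+G(d,p)//B3LYP-D3(BJ)/def2-SVP the barrier, counted from the reactant at its lowest located minimum, rises by 4.9 kcal/mol; both barriers are in electronic energy in the gas phase. The remaining level brings a barrier of 31.2 kcal/mol in electronic energy above the reactant at its lowest located minimum at PBE0-D3(BJ)/def2-TZVP//B3LYP-D3(BJ)/def2-SVP in the gas phase. With it comes a reaction energy of 3.6 kcal/mol in electronic energy between the separate, relaxed molecules of the two sides at PBE0-D3(BJ)/def2-TZVP//B3LYP-D3(BJ)/def2-SVP in the gas phase. From B3LYP-D3(BJ)/def2-SVP to PBE0-D3(BJ)/def2-TZVP//B3LYP-D3(BJ)/def2-SVP the barrier, counted from the reactant at its lowest located minimum, rises by 4.5 kcal/mol; both barriers are in electronic energy in the gas phase.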